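`C1CCC([C:1](=[O:7])[SiH3:8])C1`

Si8-O7 as the bond to be made and Si8-C1 as the bond to be broken stand in the reaction `C1CCC([C:1](=[O:7])[SiH3:8])C1>>C1CCC([C:1][O:7][SiH3:8])C1`. As drawn, from left to right, this step is a 1,2-shift of silicon from carbon to oxygen in an acylsilane. The reactant, `C1CCC([C:1](=[O:7])[SiH3:8])C1`, is one neutral molecule built on a saturated carbocycle of five carbon atoms. Four of these ring carbons are methylene groups. The fifth bears one hydrogen and the exocyclic carbon C1. C1 is a carbonyl carbon with three neighbours: that ring carbon, O7 through a double bond, and Si8 through a single bond. O7 is terminal and has C1 as its sole neighbour. Si8 carries three hydrogens beside C1, which completes its four bonds. Three atoms take part in the change: C1, O7 and Si8. One new bond forms, Si8-O7, and one bond breaks, Si8-C1. The remaining bond among these atoms, C1-O7, drops to a single bond. The three hydrogens on Si8 stay in place as drawn. The bond from C1 to the ring carbon, the ring itself and its carbon-hydrogen bonds appear unchanged on both sides of the arrow. The product, `C1CCC([C:1][O:7][SiH3:8])C1`, holds a new chain of silicon, oxygen and carbon: O7 now bears Si8 and C1, and C1 bears O7 and the ring carbon, two neighbours and no hydrogen, a neutral carbene carbon as drawn. Reactant and product are isomers, each with six carbon atoms, one oxygen, one silicon and twelve hydrogens. B3LYP-D3(BJ)/def2-SVP, gas phase, for energies, geometries and harmonic frequencies alike; in this class one molecule passes through the saddle point, and both barriers count from the reactant at its lowest located minimum. Vibrations keep half a quantum each even at absolute zero: the zero-point energy; its change on the way to the saddle point goes into the barrier. The barrier goes from 37.6 kcal/mol in electronic energy to 37.0 kcal/mol with zero-point energy: by -0.6 kcal/mol. Four in five of 81 counted reactions of the class show a correction from -1.1 kcal/mol to -0.4 kcal/mol, median -0.7 kcal/mol. Taking 0.7 kcal/mol off the electronic barrier of each of these reactions gave the one with zero-point energy to within 0.4 kcal/mol in at least four cases in five: the margin to keep. Here: 36.9 kcal/mol with the median correction, 37.0 kcal/mol by the calculation: 0.1 kcal/mol apart, inside the margin. B3LYP-D3(BJ)/def2-SVP puts this step's electronic barrier too high: on the same geometries ωB97M-V/def2-TZVP gives 29.9 kcal/mol.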